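`COc1cccc(S[C:3]([O:5][CH2:4][CH:8]=[CH2:9])=[S:6])c1`

How high is the barrier of this step, and what does each quoted value of that barrier count?

S6-C9 has to form and O5-C4 has to break in `COc1cccc(S[C:3]([O:5][CH2:4][CH:8]=[CH2:9])=[S:6])c1>>COc1cccc(S[C:3](=[O:5])[S:6][CH2:9][CH:8]=[CH2:4])c1`. The step drawn here, read from left to right, is a concerted [3,3] rearrangement of an O-allylic thiono compound to the S-allylic thiolo compound. In the reactant, C3 carries O5, S6 and a further sulfur atom, which bears the methoxy-substituted benzene ring, and O5 carries the allylic chain C4, C8, C9. In the same step, C3-O5 rises to a double bond and S6-C3 drops to a single bond, while C4-C8 rises to a double bond and C8-C9 drops to a single bond. The reacting atoms form a ring of six atoms, and the transition state has the boat shape. How high does this transition state lie? And what happens to that height from one kind of energy to the next?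

What follows is electronic energy at ωB97M-V/def2-TZVP on geometries from B3LYP-D3(BJ)/def2-SVP in the gas phase wherever nothing else is named, with each barrier counted from the reactant at its lowest located minimum. Starting from the bare electronic energy, the calculation places the step at a barrier in electronic energy above the reactant at its lowest located minimum at ωB97M-V/def2-TZVP//B3LYP-D3(BJ)/def2-SVP in the gas phase that comes to 32.0 kcal/mol. Zero-point energy is the next term to enter. With it, the step has a barrier in electronic energy with zero-point energy above the reactant at its lowest located minimum at ωB97M-V/def2-TZVP//B3LYP-D3(BJ)/def2-SVP in the gas phase that comes to 30.6 kcal/mol. As a shift, going from electronic energy to electronic energy with zero-point energy at B3LYP-D3(BJ)/def2-SVP in the gas phase lowers the barrier, counted from the reactant at its lowest located minimum, by 1.4 kcal/mol. Enthalpy comes next, and the computed step has a barrier in enthalpy above the reactant at its lowest located minimum at ωB97M-V/def2-TZVP//B3LYP-D3(BJ)/def2-SVP in the gas phase that comes to 30.4 kcal/mol. Expressed as a shift, going from electronic energy to enthalpy at B3LYP-D3(BJ)/def2-SVP in the gas phase lowers the barrier, counted from the reactant at its lowest located minimum, by 1.6 kcal/mol.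

The free energy of activation is the Gibbs energy of the transition state minus that of the reactant, the quantity that enters a rate constant. For this rearrangement, the calculation arrives at a barrier in free energy (harmonic, 1 atm) above the reactant at its lowest located minimum at ωB97M-V/def2-TZVP//B3LYP-D3(BJ)/def2-SVP in the gas phase that comes to 31.1 kcal/mol. As for the shift, going from electronic energy to free energy (harmonic, 1 atm) at B3LYP-D3(BJ)/def2-SVP in the gas phase moves the barrier, counted from the reactant at its lowest located minimum, by 0.9 kcal/mol, which counts as about the same. What does the treatment of the low modes do? The step then shows a barrier in free energy (low modes after Grimme, 1 atm) above the reactant at its lowest located minimum at ωB97M-V/def2-TZVP//B3LYP-D3(BJ)/def2-SVP in the gas phase that comes to 31.1 kcal/mol. And the standard state? Changing it brings a barrier in free energy (harmonic, 1 M) above the reactant at its lowest located minimum at ωB97M-V/def2-TZVP//B3LYP-D3(BJ)/def2-SVP in the gas phase that comes to 31.1 kcal/mol. With both changes in place, the step has a barrier in free energy (low modes after Grimme, 1 M) above the reactant at its lowest located minimum at ωB97M-V/def2-TZVP//B3LYP-D3(BJ)/def2-SVP in the gas phase that comes to 31.1 kcal/mol.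

Where does the step lead? The step has a reaction energy in electronic energy between the minima at the two ends of the path at B3LYP-D3(BJ)/def2-SVP in the gas phase that comes to -14.1 kcal/mol. The path shows a reaction energy in electronic energy between the minima at the two ends of the path at ωB97M-V/def2-TZVP//B3LYP-D3(BJ)/def2-SVP in the gas phase that comes to -15.1 kcal/mol.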